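The question: for the step `[c:8]1(nc(N)nc(NCCCOc2ccc(cc2)C(F)(F)F)c1N=O)[O-:6].[CH3:7][Br:5]>>c1cc(ccc1OCCCNc1c(N=O)[c:8]([O:6][CH3:7])nc(n1)N)C(F)(F)F.[Br-:5]`, which bonds change, what does the transition state look like, and how large is the barrier?

As drawn, O6 carries the negative charge and sits on the ring carbon C8 of a pyrimidine. C8 has a ring nitrogen on one side and, on the other, a ring carbon bearing the nitroso group. One ring carbon further on stands the nitrogen of the side chain, and the ring carbon between the two ring nitrogens bears an amino group. C7 is a methyl carbon, and its one neighbour other than hydrogen is Br5. One bond forms, O6-C7, and one breaks, C7-Br5. What happens here is a displacement of halide from an alkyl halide by an aryloxide.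

The forecaster reasoned from the structures that the charge on O6 would spread into the ring and onto the nitroso group. It reasoned that this charge would have to be pulled back onto O6 for the attack. The forecaster judged that bromide would be a good leaving group but that the nucleophile would be poor. It expected a barrier raised by the need to pull that charge back. The forecaster expected the weak nucleophile to push the transition state later. That would leave the carbon-bromine bond noticeably stretched and the forming oxygen-carbon bond clearly longer than the final ether bond.

What does the calculation show? The saddle point has lengths of 1.87 Å for O6-C7 and 2.53 Å for C7-Br5 in the transition structure, with O6-C7-Br5 at 174° at the saddle. The optimised structures on either side have C7-Br5 measuring 1.96 Å at the reactant end and O6-C7 measuring 1.46 Å at the product end of the path. On the forming bond, the blind forecast of 1.95 Å for O6-C7 in the transition structure proved 0.08 Å too long. The forecast of 2.38 Å for C7-Br5 lay 0.15 Å too short.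

How do the bonds look in terms of bond order? Charges and Wiberg bond orders were taken from GFN2-xTB. The calculation assigns a bond order of 0.43 for O6-C7 in the transition state and a bond order of 0.45 for C7-Br5, beside a bond order of 1.43 for C8-O6. Which partner gives electrons? The substrate has given up charge at the saddle point, and the bromomethane has taken up charge at the saddle point.

That leaves the height of the climb. Both geometries and energies rest on OrbMol v2 (a neural network potential). Gas-phase electronic energy is meant, counted from the complex of both partners, unless said otherwise. For this step the computation gives a barrier that comes to 19.6 kcal/mol. The blind forecast of 17.0 kcal/mol for the barrier ended up 2.6 kcal/mol too low. The barrier belongs to one initial conformer. The potential aims to copy ωB97M-V with def2-TZVPD.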